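Student: For `C(=C\C(=O)Nc1c(cccc1)N)/c1ccc(cc1)[C@@H]1[C@H](C[N:1](C(C)(CO)C)C1)C(Nc1ccc(Cl)cc1)=O.[CH3:4][Br:5]>>CC(C)(CO)[N@+:1]1([CH3:4])C[C@H](C(=O)Nc2ccc(Cl)cc2)[C@@H](c2ccc(/C=C/C(=O)Nc3ccccc3N)cc2)C1.[Br-:5]`, people quote several different numbers as "the barrier", so which one is it?

Tutor: Begin with the bonds. N1-C4 forms and C4-Br5 breaks, in the same step. The substrate holds a five-membered ring. In the reactants N1 is a member of that ring and has three carbon neighbours, and C4 is the methyl carbon bonded to Br5. In the products N1 bears four carbons and a positive formal charge, and Br5 stands alone as bromide with a negative one. What happens here is a substitution of halide by a tertiary amine.

Two questions are open. How high is the saddle point? And what does a quoted height stand on: which kind of energy, and which zero?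

Before any number, a word on the frame: gas-phase electronic energy is meant, counted from the isolated molecules, if nothing else is said. The energies and coordinates are those of a neural network potential named OrbMol v2. In the calculation this step carries a 20.7 kcal/mol barrier in electronic energy above the isolated molecules. The path began from a single initial conformer.

Now the kind of energy. Free energy here treats the low modes after Grimme: each vibration's entropy is placed between that of a harmonic oscillator and that of a free rotor, closer to the rotor the softer the vibration, while zero-point energy and enthalpy stay harmonic. On the scale of free energy (298 K, 1 atm, low modes after Grimme), the barrier counted from the separated molecules stands 14.4 kcal/mol higher than in electronic energy. The same saddle point carries a 35.1 kcal/mol barrier in free energy above the separate molecules.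

Next, the zero. From where is the barrier counted? The substrate and the bromomethane can be counted apart, as in the numbers so far, or as one pair. The electronic barrier is 6.5 kcal/mol higher from the complex of both partners than from the isolated molecules. That second zero gives a 27.2 kcal/mol barrier in electronic energy above the complex of the two partners. For the free-energy count, the same pair gives a 30.0 kcal/mol barrier in free energy above the complex of the two partners. The potential was built to copy ωB97M-V/def2-TZVPD.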